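Student: How high is the barrier for splitting this four-membered lactam into a ketene and an oxime, and what does the transition state look like?

Let us begin with what the forecaster could see, and what it could see nothing of. It had the structures, the list of bonds that change, and the method. It had no energy, no length and no bond order from the calculation. The reactant is `O=[C:6]1[N:2](O)[CH2:7][CH2:3]1`, a ring of four atoms as drawn, with a hydroxyl group on N2 and a carbonyl oxygen on C6. The products are `O[N:2]=[CH2:7]` and `O=[C:6]=[CH2:3]`. Reading one side against the other, C7-C3 breaks and N2-C6 breaks. The other two ring bonds stay. C3-C6 rises to a double bond, and C7-N2 rises to a double bond.

From that alone the forecaster reasoned as follows. It thought that both breaking bonds would have to be weakened while the new double bonds were still undeveloped, so it expected a costly climb. The forecaster judged N2-C6 to be the stronger of the two breaking bonds, since it pictured the lone pair on N2 as conjugated with the carbonyl group. That bond should therefore resist stretching. The forecaster pictured C7-C3 as an ordinary single bond between two methylene carbons. It reasoned that N2 and the hydroxyl oxygen would push electron density toward C7, while it thought that the carbonyl group would take up density from C3. The carbon-carbon bond was thus expected to be the more elongated of the two at the saddle point. With one bond stretched and the other only beginning, the forecaster concluded that the transition state would sit in the middle of the path.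

Now to the calculation, starting with geometry. In the optimised reactant the ring has a C7-C3 distance of 1.55 Å at the reactant end of the path and an N2-C6 distance of 1.39 Å. The reacting atoms form a ring of four atoms at the saddle point, and there the structure shows a C7-C3 distance of 2.41 Å at the transition state. On this carbon-carbon separation, the forecast of 2.15 Å for C7-C3 is 0.26 Å shorter than the calculated value. The amide bond comes next, with an N2-C6 distance of 1.62 Å. The forecast of 1.75 Å for N2-C6 is 0.13 Å longer than the calculated value and counts as a hit.

Lengths tell only part of how far a bond has come, and bond orders tell the rest. A word on definitions: the bond orders are of Wiberg's kind, in the IAO basis and the charges are IAO charges. For the two breaking bonds, the bond order of C7-C3 at the transition state, 0.35, is smaller than that of N2-C6, 0.69. The two bonds that stay in the fragments appear as C3-C6 with a bond order of 1.34 at the transition state and C7-N2 with a bond order of 1.30. Expressed as progress, C7-C3 stands at 65% of its change in bond order, and N2-C6 stands at 41% of its change in bond order. Over both bonds, on average the two breaking bonds stand at 53% of their change in bond order. Concerning the place of the saddle point along the path, the blind forecast that the transition state would be central holds: this is a central transition state.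

You asked about energy, and here the convention must be stated once: the level is B3LYP-D3(BJ)/def2-SVP in the gas phase and the energies are given in electronic energy, unless something else is named; a barrier is counted from the minimum at the reactant end of the path. The fragments cost energy relative to the ring, the computed result being a reaction energy of 20.8 kcal/mol in electronic energy between the minima at the two ends of the path at B3LYP-D3(BJ)/def2-SVP in the gas phase. Two further functionals were applied to the same geometries; one yields a 64.8 kcal/mol barrier in electronic energy above the minimum at the reactant end of the path at M06-2X/def2-TZVP//B3LYP-D3(BJ)/def2-SVP in the gas phase. The other yields a 65.4 kcal/mol barrier in electronic energy above the minimum at the reactant end of the path at ωB97M-V/def2-TZVP//B3LYP-D3(BJ)/def2-SVP in the gas phase. At the geometry's own method the calculation finds a 62.2 kcal/mol barrier in electronic energy above the minimum at the reactant end of the path at B3LYP-D3(BJ)/def2-SVP in the gas phase. For the height of the climb, the blind forecast of 48.0 kcal/mol for the barrier in electronic energy above the minimum at the reactant end of the path at B3LYP-D3(BJ)/def2-SVP in the gas phase lies 14.2 kcal/mol under the calculated value.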